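`C[N:6]=[N+:5]=[N-:2].C[C:8](C)=[CH2:1]>>C[N:6]1[N:5]=[N:2][C:8](C)(C)[CH2:1]1`

`Clc1cccc([N:6]=[N+:5]=[N-:2])c1.C[C:8](C)=[CH2:1]>>C[C:8]1(C)[N:2]=[N:5][N:6](c2cccc(Cl)c2)[CH2:1]1`

Each of the two reactions drawn here, read from left to right, is a 1,3-dipolar cycloaddition of an azide to an alkene.

The methyl member and the 3-chlorophenyl member share one alkene: a methylene carbon, C1, doubly bonded to C8, which bears two methyl groups. Each azide has the same chain of three nitrogens, N6, N5 and N2, drawn with a formal positive charge on N5 and a formal negative charge on the end atom N2. Two bonds form in both reactions, N6-C1 and N2-C8, and no atom-to-atom connection is cut. C1-C8 drops to a single bond, and N6-N5 drops to a single bond. The one group that differs is the substituent on N6: a methyl group in the methyl member, a 3-chlorophenyl group in the 3-chlorophenyl member, attached through a ring carbon with the chlorine meta to that carbon. N6 is itself an atom that gains a bond, so the changed group sits directly on a reacting atom. Each product is a neutral triazoline, a ring of five atoms running N6, N5, N2, C8, C1. In it, N5 and N2 share a double bond, C8 carries the two methyl groups, C1 is a methylene carbon, and N6 carries the methyl or 3-chlorophenyl group.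

The kind of energy and the level stay the same throughout: electronic energy, at B3LYP-D3(BJ)/def2-SVP; gaps of 1.0 kcal/mol or less are left uncalled; the geometries come from the gas phase for both media; both members' barriers are counted from the separated molecules. In the gas phase, the methyl member has a barrier of 15.7 kcal/mol and the 3-chlorophenyl member one of 14.8 kcal/mol: the two lie 0.9 kcal/mol apart, too close to call. The barriers in a conductor-like polarizable continuum model of toluene are 16.7 kcal/mol for the methyl member and 15.5 kcal/mol for the 3-chlorophenyl member; between the two lies a gap of 1.2 kcal/mol, the 3-chlorophenyl member being the lower. Set against the gas phase, the conductor-like model of toluene moves the methyl member's barrier by +1.0 kcal/mol and the 3-chlorophenyl member's by +0.7 kcal/mol; taken as the 3-chlorophenyl member's barrier less the methyl member's, the gap is -0.9 kcal/mol in the gas phase and -1.2 kcal/mol in the conductor-like model of toluene, a move of 0.3 kcal/mol. Taking the counted pairs of the class together, 490 pairs of 505 reactions, by size, the median move is 0.8 kcal/mol for a barrier and 0.3 kcal/mol for a gap, and eight gaps of ten move by 0.6 kcal/mol or less; 278 of the pairs have a gap that is called in the gas phase: in the conductor-like model of toluene the order is kept in 253 of these, turned round in none and too close to call in 25; this pair is among those counted. As for a further pair of this class, the gap in the conductor-like model of toluene is usually found within 0.6 kcal/mol of the gap in the gas phase; the barriers themselves move at least twice as far: 0.8 kcal/mol in the median against 0.3 kcal/mol; how true the continuum model is lies outside these numbers. This pair's own move of the gap, 0.3 kcal/mol, lies within the 0.6 kcal/mol that covers eight cases of ten; and an order that cannot be called in the gas phase is called in the conductor-like model of toluene: the lower barrier is the 3-chlorophenyl member's.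

How often such an estimate holds was counted on some computed cases of the class; for further cases it may hold less often.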